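How high is the barrier in this copper step? Let me start from the drawing and work forward.

`CCN1C(=O)/C(=C/c2cc[c:4]([I:2])cc2)SC1=S.[Cu:1]<-1(<-[n]2c(-c3[n]1ccc(c3)C(C)(C)C)cc(C(C)(C)C)cc2)[N:3]1C(CCC1)=O>>[Cu:1]<-1([I:2])([N:3]2CCCC2=O)([c:4]2ccc(cc2)/C=C2\SC(N(C2=O)CC)=S)<-[n]2ccc(cc2-c2[n]1ccc(c2)C(C)(C)C)C(C)(C)C`

The step is the cleavage of an aryl-halogen bond at a neutral copper complex, an oxidative addition. As drawn, Cu1-C4 and Cu1-I2 form while C4-I2 breaks. OrbMol v2 (a neural network potential) produced both geometries and energies.

First, the aryl partner. C4 belongs to a benzene ring, and another carbon of that ring carries an alkene link to a five-membered ring holding sulfur, a thione group and a nitrogen with an ethyl group. All of that rides along untouched, and the atoms to watch are Cu1, C4 and I2.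

At the start Cu1 bears di-tert-butylbipyridine and a deprotonated pyrrolidinone. N3 is the ring nitrogen of that lactam, bonded to the carbonyl carbon. In the drawing an arrow marks a bond for which the ligand gives both electrons. On the sketch, both pyridine nitrogens reach Cu1 that way, and N3 stays on Cu1 from start to end.

The drawing leaves some things open. Do the two molecules count as separate at the start? The two drawn molecules lie together as one complex at the start. Is the iodide already on the metal? At the start the aryl halide lies beside the complex and is not bound to Cu1, so the barrier holds its whole approach. Which spin state applies? All three points were computed with paired spins, as a singlet.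

Now the shape. How does the bond under attack come apart? C4-I2 is 2.09 Å in the starting form, 2.41 Å at the top of the barrier and 3.02 Å in the final form. And the new bonds on the metal? At the top of the barrier Cu1-C4 is 2.03 Å, in the final form 1.90 Å. Cu1-I2 is 2.53 Å at the top of the barrier and 2.49 Å in the final form. What about the angles around Cu1? At the top of the barrier the angle C4-Cu1-I2 is 63°, in the final form 86°. The angle N3-Cu1-C4 is 93° at the top of the barrier and 85° in the final form. How does the lactam nitrogen respond? Cu1-N3 is 1.97 Å at the top of the barrier and 1.90 Å in the final form.

On to the energies. OrbMol v2 aims to copy ωB97M-V/def2-TZVPD; a small network taught at that level on similar steps corrected its electronic energies. Does zero-point energy count? Zero-point energy is left out of the electronic energies. Counting starts at the starting form, with gas-phase electronic energy.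

The step costs a barrier of 32.0 kcal/mol. A single conformer and arrangement of the partners was followed, and a lower one is not ruled out. The second minimum sits 26.6 kcal/mol above the first. From that minimum the path has a return barrier of 5.4 kcal/mol. Copper holds one nitrogen of the chelating ligand only loosely at the end of this step.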